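Chlorine on one reacting carbon and an ester group on another are what catch the eye in this drawing: `Cl[C:2]#[N+:1][O-:5].C=CCOC(=O)[CH:8]=[CH2:4]>>C=CCOC(=O)[C@@H:8]1[C:2](Cl)=[N:1][O:5][CH2:4]1`. The step drawn here, read from left to right, is a 1,3-dipolar cycloaddition of a nitrile oxide to an alkene.

In the nitrile oxide, C2 carries the chlorine as its one substituent and has a triple bond to N1, and N1 carries O5. As drawn, N1 has a formal plus charge and O5 a formal minus charge. The second molecule is allyl acrylate, and its reacting double bond is C8-C4. C4 is a bare methylene end with two hydrogens. C8 bears one hydrogen and the ester group, joined through the carbonyl carbon. The ester oxygen leads out to an allyl group, and the carbon-carbon double bond of that group is drawn unchanged on both sides of the arrow.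

Two bonds form in this step. C2-C8 joins the carbon that bears chlorine to the carbon that bears the ester group. O5-C4 joins the oxygen of the nitrile oxide to the methylene end. C8-C4 drops to a single bond. C2-N1, a triple bond on the left, is drawn as a double bond on the right, and the formal charges on N1 and O5 are gone.

The product has a new five-membered ring, with its oxygen and nitrogen bonded to each other. The chlorine stays on C2. The ester group stays on C8, which is now a stereocentre.

Gas phase, electronic energies, barriers from the complex of the two partners; the geometries come from B3LYP-D3(BJ)/def2-SVP. The two molecules first bind to a complex that lies 4.6 kcal/mol below them at M06-2X/def2-TZVP; from the separated molecules the saddle point stands at 10.6 kcal/mol: the barriers here count from the complex, where the climb starts. -2.9 kcal/mol: by so much this step's barrier moves from M06-2X/def2-TZVP, 15.2 kcal/mol, to ωB97M-V/def2-TZVP, 12.3 kcal/mol. Eight of ten of the 1,474 steps of its class computed alike show a move between -3.3 kcal/mol and -1.8 kcal/mol, with a median of -2.7 kcal/mol: this step lies inside that span. The barrier at M06-2X/def2-TZVP with the class's median added came within 0.9 kcal/mol of the barrier at ωB97M-V/def2-TZVP in eight of ten or more of these steps: allow for as much on a next step of the class. This step's own sum, 12.5 kcal/mol, misses its barrier at ωB97M-V/def2-TZVP by 0.2 kcal/mol: within the allowance; without the median added the miss is 2.9 kcal/mol; this step is itself among the 1,474 steps counted.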